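`[RhH2+:4]<-1<-2(<-[OH:8]C)(<-[P:5](CCC[P:6]2(C)C)(C)C)<-[CH2:2]=[CH:1]1CN(c1[n:7]c(C)nc(n1)Nc1ccc(C)cc1)CC=C`

The triazine ring with its methyl group, its tolylamino arm and the amine nitrogen with its allyl group all come through this step unchanged, and that whole frame hangs off C1 by a methylene link. The allyl alkene stays away from the metal on both sides. Here is the step: `[RhH2+:4]<-1<-2(<-[OH:8]C)(<-[P:5](CCC[P:6]2(C)C)(C)C)<-[CH2:2]=[CH:1]1CN(c1[n:7]c(C)nc(n1)Nc1ccc(C)cc1)CC=C>>[RhH+:4]<-1([C@@H:1]([CH3:2])CN(CC=C)c2[n:7]c(C)nc(Nc3ccc(C)cc3)n2)(<-[OH:8]C)<-[P:5](C)(CCC[P:6]1(C)C)C`.

Both energies and geometries are those of OrbMol v2, a neural network potential. First, what sits on the metal. The ligands on Rh4 at the start include bis(dimethylphosphino)propane and methanol. Rh4 also carries H4, a further hydride and the alkene C1-C2, held side-on, with C2 as the terminal methylene and C1 as the inner carbon bearing the chain. As drawn, the step is an insertion of an alkene into one rhodium-hydrogen bond of a cationic dihydride. C2-H4 forms, and Rh4-H4 and Rh4-C2 pass into an agostic contact. The atom on the move is H4, while the other hydride stays on Rh4. In the end drawing, C1 is an alkyl carbon bonded to Rh4 and C2 has become a methyl group. The complex is a singly charged cation, computed without a counterion. One arrangement of the ligands was computed.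

Now for what the drawing leaves open. Does the alkene have to turn before H4 can reach it? At the start the alkene is already lined up with the bond from Rh4 to H4. Does C2 really let go of the metal? Though it is not drawn, at the end H4 and C2 are still held by Rh4, an agostic contact. H8 sits on the methanol oxygen and N7 is a triazine nitrogen, with no link drawn between them. Do they touch? The contact H8···N7 stays at 1.7 Å throughout.

How far has H4 left the metal by the top, and how does the metal hold C2 along the way? Rh4-H4 goes from 1.57 Å through 1.62 Å at the top to 1.82 Å. Rh4-C2 runs from 2.27 Å through 2.24 Å at the top to 2.31 Å. How does the new link between C2 and H4 turn out? No length is given for C2-H4 in the transition structure, where the method is less certain. C2-H4 is 1.20 Å at the finish. Does the alkene link stretch, and does H4 swing toward C1? At the outset C1-C2 is 1.37 Å, at the top 1.42 Å, at the finish 1.49 Å. The angle C1-Rh4-H4 passes from about 100° at the outset to about 80° at the top and to 70° at the finish. How firmly is C1 held? Rh4-C1 is 2.17 Å at the top and 2.08 Å at the finish. Does the chelate take part in the motion? Rh4-P6 is 2.38 Å at the outset, 2.32 Å at the top and 2.24 Å at the finish. Rh4-P5 moves from 2.26 Å through 2.31 Å at the top to 2.35 Å.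

On to the energies, with a note on where they come from. OrbMol v2 was fitted to ωB97M-V/def2-TZVPD; a small network trained at that level on like steps corrected the electronic energies. Zero-point energy is missing from the electronic energies, while a hydrogen moves in this step. Gas-phase electronic energy is meant, counted from the first minimum. H4 crosses over at a saddle point 4.1 kcal/mol above the start. A single starting conformer lies behind the barrier. End minus start comes to -0.7 kcal/mol, and the two count as level.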